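The forecaster has the structures in front of it, along with the two bonds that change, the level and the medium, and it has no number from the calculation. Here is what it saw: `n1cc(ccc1)-c1sc(cc1)C[N:9](CCC[CH2:6][Br:5])Cc1ccc(-c2cnccc2)s1>>[Br-:5].c1cc(C[N+:9]2(CCC[CH2:6]2)Cc2ccc(s2)-c2cnccc2)sc1-c1cccnc1`. The reaction is a cyclisation in which an amine displaces bromide from its own chain. Let us read the drawing slowly. N9 carries two identical arms, each a methylene joined to a thiophene ring that bears a pyridine ring. It also carries a four-carbon chain whose far carbon, C6, holds Br5. C6-N9 forms and Br5-C6 breaks. The product has a five-membered ring with a formal positive charge on its nitrogen, and bromide is the second product.

Let us retell the reasoning from there. The forecaster reasoned that a neutral molecule turning into two opposite charges in the gas phase would pay heavily for the separation. It argued that only the attraction within the ion pair would offset that cost. The forecaster expected some relief from a fairly basic nitrogen, from the polarizable arms and from a good leaving group on an unhindered primary carbon. It thought the short tether would prevent a perfectly collinear approach. The forecaster concluded with a single figure for the barrier. The forecaster reasoned that the system would have to stretch Br5-C6 strongly to build up ionic character. It expected the ring constraint to keep the nitrogen close, so C6-N9 should be fairly short.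

Now we turn to the other half of the board. Behind geometries and energies stands a neural network potential named OrbMol v2. Before we write any energy, we note that the scale is gas-phase free energy (298 K, 1 atm, Grimme's treatment of low modes), from the minimum at the start of the path. How high does the barrier lie? For this step the calculation finds a 27.5 kcal/mol barrier. The blind guess of 23.0 kcal/mol for the barrier lies 4.5 kcal/mol under the calculated value. Beside it we write a reaction energy of 8.3 kcal/mol, from start to end of the path, where the products stay together as an ion pair. The barrier belongs to a single starting conformer.

Now the geometry. How far have the two bonds changed at the saddle point? The bond orders are of Wiberg's kind, by GFN2-xTB. The computation returns a C6-N9 bond order of 0.35 in the transition structure and a Br5-C6 bond order of 0.53. Turning to the bromide side, we write down Br5-C6 measuring 1.95 Å at the reactant end and Br5-C6 measuring 2.51 Å at the saddle point. The forecast of 2.60 Å for Br5-C6 is 0.09 Å longer than the calculated value. On the nitrogen side, the optimised structures have C6-N9 at 1.52 Å at the path's end and C6-N9 measuring 1.99 Å in the transition state. The forecast of 2.05 Å for C6-N9 is 0.06 Å longer than the calculated value. The potential approximates ωB97M-V/def2-TZVPD. The uphill reaction energy belongs to the gas phase. A polar solvent stabilises the ammonium and bromide ions, and there such a ring closure runs downhill.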